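`F[C:9](=[CH2:4])[CH:1]=[O:2].C1CO[CH:5]=[CH:7]C1`

The bonds change in a ring of six atoms at the saddle point: O2, C1, C9, C4, C7 and C5. Four of them come from `F[C:9](=[CH2:4])[CH:1]=[O:2]`, where the chain O2, C1, C9, C4 carries a fluorine on C9. The other two, C5 and C7, are the double-bond carbons of `C1CO[CH:5]=[CH:7]C1`, with C5 next to the ring oxygen.

Which bonds must change to reach `F[C:9]1=[CH:1][O:2][C@@H:5]2OCCC[C@@H:7]2[CH2:4]1`? Two bonds form: C4-C7 closes and O2-C5 closes. Inside the chain, C4-C9 drops to a single bond, C1-O2 drops to a single bond, and C9-C1 rises to a double bond. C7-C5 drops to a single bond as well. The transition state located for this step is the exo one.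

How high is the climb to that saddle point? An energy needs its convention, stated once: the level is B3LYP-D3(BJ)/def2-SVP in the gas phase and the energies are given in electronic energy, unless something else is named; a barrier is counted from the separated molecules. The saddle point and the minima on both sides were optimised there, and the result is a barrier in electronic energy above the separated molecules at B3LYP-D3(BJ)/def2-SVP in the gas phase that comes to 18.2 kcal/mol. For the whole step the same treatment yields a -32.2 kcal/mol reaction energy in electronic energy between the separate, relaxed molecules of the two sides at B3LYP-D3(BJ)/def2-SVP in the gas phase.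

What does a single point with another basis set say on these geometries? It comes out as a barrier in electronic energy above the separated molecules at B3LYP-D3(BJ)/6-31G(d)//B3LYP-D3(BJ)/def2-SVP in the gas phase that comes to 17.5 kcal/mol. As for the shift, set against B3LYP-D3(BJ)/def2-SVP, B3LYP-D3(BJ)/6-31G(d)//B3LYP-D3(BJ)/def2-SVP moves the barrier, counted from the separated molecules, by 0.7 kcal/mol, which counts as about the same, both in electronic energy in the gas phase. The step itself has a -31.8 kcal/mol reaction energy in electronic energy between the separate, relaxed molecules of the two sides at B3LYP-D3(BJ)/6-31G(d)//B3LYP-D3(BJ)/def2-SVP in the gas phase.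

What follows when that basis set is kept and the functional is exchanged? The single points then show a barrier in electronic energy above the separated molecules at M06-2X/6-31G(d)//B3LYP-D3(BJ)/def2-SVP in the gas phase that comes to 22.4 kcal/mol. In the comparison, set against B3LYP-D3(BJ)/def2-SVP, M06-2X/6-31G(d)//B3LYP-D3(BJ)/def2-SVP raises the barrier, counted from the separated molecules, by 4.2 kcal/mol, both in electronic energy in the gas phase. Beside it stands a -38.6 kcal/mol reaction energy in electronic energy between the separate, relaxed molecules of the two sides at M06-2X/6-31G(d)//B3LYP-D3(BJ)/def2-SVP in the gas phase.

Two levels remain, both with the triple-zeta basis set. What is the barrier at the one with a dispersion term of the kind already met? Here the answer is a barrier in electronic energy above the separated molecules at PBE0-D3(BJ)/def2-TZVP//B3LYP-D3(BJ)/def2-SVP in the gas phase that comes to 18.6 kcal/mol. Against the geometry's own level, set against B3LYP-D3(BJ)/def2-SVP, PBE0-D3(BJ)/def2-TZVP//B3LYP-D3(BJ)/def2-SVP moves the barrier, counted from the separated molecules, by 0.4 kcal/mol, which counts as about the same, both in electronic energy in the gas phase. The reaction energy appears as a -35.4 kcal/mol reaction energy in electronic energy between the separate, relaxed molecules of the two sides at PBE0-D3(BJ)/def2-TZVP//B3LYP-D3(BJ)/def2-SVP in the gas phase.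

And the remaining level? Its single points return a barrier in electronic energy above the separated molecules at ωB97M-V/def2-TZVP//B3LYP-D3(BJ)/def2-SVP in the gas phase that comes to 25.4 kcal/mol, with a -32.6 kcal/mol reaction energy in electronic energy between the separate, relaxed molecules of the two sides at ωB97M-V/def2-TZVP//B3LYP-D3(BJ)/def2-SVP in the gas phase. For the shift, set against B3LYP-D3(BJ)/def2-SVP, ωB97M-V/def2-TZVP//B3LYP-D3(BJ)/def2-SVP raises the barrier, counted from the separated molecules, by 7.2 kcal/mol, both in electronic energy in the gas phase.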